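Read off `Cl/[CH:3]=[CH:9]\[O:2][CH2:6][C:1]#[CH:4]>>Cl[C@H:3]([CH:4]=[C:1]=[CH2:6])[CH:9]=[O:2]`: chlorine and a hydrogen sit on C3, the ether oxygen O2 and a hydrogen on C9, and C4 is a terminal alkyne carbon with its hydrogen. As drawn, from left to right, this step is a propargyl Claisen-type [3,3]-sigmatropic rearrangement to an allene. The reactant is an open-chain ether: O2 links a chlorovinyl unit, C3 and C9, to a propargyl unit, whose methylene carbon C6 is bonded to the alkyne carbon C1. The product is an open-chain aldehyde with an allene arm. In it, C3 is a stereocentre carrying chlorine, hydrogen, the aldehyde carbon C9 and the allene carbon C4. C3-C4 forms and O2-C6 breaks. C9-O2 rises to a double bond, the aldehyde carbonyl, and C3-C9 drops to a single bond. C6-C1 rises to a double bond, and C1-C4 drops from triple to double. C4, C1 and C6 make up the allene, with C6 as its methylene end.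

Each reaction energy is taken between the reactant and the product, each at its lowest located minimum; the geometries come from B3LYP-D3(BJ)/def2-SVP and stay the same at both levels; all energies are electronic energies in the gas phase. At M06-2X/def2-TZVP this step's reaction energy is -22.0 kcal/mol; at ωB97M-V/def2-TZVP it is -25.4 kcal/mol; that is a shift of -3.4 kcal/mol. In this class, with 197 steps counted, the median shift is -3.1 kcal/mol and eight of ten fall between -3.8 kcal/mol and -2.7 kcal/mol; among those counted, this step lies inside that span. For a further step in this class, the reaction energy at ωB97M-V/def2-TZVP is estimated as the one at M06-2X/def2-TZVP less 3.1 kcal/mol, allowing 0.7 kcal/mol, as far as that span reaches from the median; such a margin covers the move from one level to the other and says nothing of the error left at the second. This step by the rule: -22.0 kcal/mol less 3.1 kcal/mol comes to -25.1 kcal/mol, against -25.4 kcal/mol at ωB97M-V/def2-TZVP, 0.3 kcal/mol away, inside the margin.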